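`COC(=O)[C:9]1=[C:8](c2ccccc2)[CH2:7][O:2][C:5](=O)[CH2:3]1`

An ester group on C9 and a phenyl ring on C8 are what catch my eye in `COC(=O)[C:9]1=[C:8](c2ccccc2)[CH2:7][O:2][C:5](=O)[CH2:3]1>>COC(=O)[C:9]([C:8](c1ccccc1)=[CH2:7])=[CH2:3].O=[C:5]=[O:2]`. The step drawn here, read from left to right, is a retro-hetero-Diels-Alder loss of carbon dioxide from a 3,6-dihydro-2-pyranone to a diene. The phenyl ring stands one carbon away from the oxygen-bearing carbon C7, and the ester group stands two carbons away from C5, with C9 and C3 between them. The reactant, `COC(=O)[C:9]1=[C:8](c2ccccc2)[CH2:7][O:2][C:5](=O)[CH2:3]1`, is a ring of six atoms, five carbons and one oxygen. Going round it from C9, a double bond joins C9 to C8, and C8 is bonded to the methylene carbon C7. C7 is tied to the ring oxygen O2, and O2 to the carbonyl carbon C5, which also bears a doubly bonded oxygen of its own. Another methylene carbon, C3, links C5 back to C9. C3 and C7 each bear two hydrogens, with no further group on either. The product side holds two molecules. One is the diene `[CH2:3]=[C:9]([C:8](=[CH2:7])c1ccccc1)C(=O)OC`, whose chain runs C3, C9, C8, C7, with C3 and C7 as its two methylene ends. The other is carbon dioxide, `O=[C:5]=[O:2]`, made up of C5, O2 and the carbonyl oxygen. Two bonds break, C3-C5 and C7-O2, and the ring opens with them. No new link joins atoms that were apart in the reactant. C9-C8 drops to a single bond. C3-C9 rises to a double bond, C8-C7 rises to a double bond, and O2-C5 rises to a double bond. Each reaction energy is taken between the separate, relaxed molecules of the two sides; the two levels differ in how the energy is computed, not in the structures: the geometries are those of B3LYP-D3(BJ)/def2-SVP; electronic energies in the gas phase are used throughout. The reaction energy of this step is 4.0 kcal/mol at B3LYP-D3(BJ)/def2-SVP, -2.4 kcal/mol at B3LYP-D3(BJ)/def2-TZVP; that is a shift of -6.4 kcal/mol; so the reaction energy changes sign with the level. Within the class, over 492 counted steps, the median shift is -6.4 kcal/mol and eight of ten fall between -7.1 kcal/mol and -5.9 kcal/mol; this step, one of those counted, lies inside that span. Given a further step of the class, the class's rule gives that step's reaction energy at B3LYP-D3(BJ)/def2-TZVP as the one at B3LYP-D3(BJ)/def2-SVP less 6.4 kcal/mol, with a margin of 0.7 kcal/mol, as far as that span reaches from the median; that margin is on the change of level alone. Worked on this step, 4.0 kcal/mol less 6.4 kcal/mol makes -2.4 kcal/mol: the value at B3LYP-D3(BJ)/def2-TZVP, to the tenth. On the same geometries ωB97M-V/def2-TZVP gives this step a reaction energy of +2.2 kcal/mol. Whether the step is uphill or downhill therefore depends on the level.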